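One bond has to be made in `C[C:9]#[N+:2][C-:4](C1CCCC1)[CH:3]=[CH2:1]>>C[C:9]1=[N:2][C:4](C2CCCC2)=[CH:3][CH2:1]1`: C9-C1, and no bond is drawn as breaking. C9 is the carbon that bears the methyl group, and C1 is the methylene end of the vinyl group. In the same step C4-C3 rises to a double bond, C3-C1 drops to a single bond and C9-N2 drops from a triple to a double bond. The product carries a new five-membered ring beside the cyclopentyl ring, and it has no formal charges.

As drawn, from left to right, this step is a 1,5-electrocyclisation of a C-vinyl nitrile ylide.

How high is the saddle point of this step, and which of several correct numbers deserves the name of barrier? Barriers are counted from the reactant at its lowest located minimum; unless something else is named they are given in electronic energy, in the gas phase, at ωB97M-V/def2-TZVP//B3LYP-D3(BJ)/def2-SVP. Bare electronic energy comes first: the ring closure has an 8.8 kcal/mol barrier in electronic energy above the reactant at its lowest located minimum at ωB97M-V/def2-TZVP//B3LYP-D3(BJ)/def2-SVP in the gas phase.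

What happens once the vibrations enter? Zero-point energy is the vibrational energy that a molecule keeps even at absolute zero. With this term included, the step has an 8.4 kcal/mol barrier in electronic energy with zero-point energy above the reactant at its lowest located minimum at ωB97M-V/def2-TZVP//B3LYP-D3(BJ)/def2-SVP in the gas phase. Going from electronic energy to electronic energy with zero-point energy at B3LYP-D3(BJ)/def2-SVP in the gas phase moves the barrier, counted from the reactant at its lowest located minimum, by 0.4 kcal/mol, which counts as about the same.

Where does the enthalpy place the saddle point? The calculation assigns the step a 7.7 kcal/mol barrier in enthalpy above the reactant at its lowest located minimum at ωB97M-V/def2-TZVP//B3LYP-D3(BJ)/def2-SVP in the gas phase. Going from electronic energy to enthalpy at B3LYP-D3(BJ)/def2-SVP in the gas phase lowers the barrier, counted from the reactant at its lowest located minimum, by 1.1 kcal/mol.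

And the free energy? With every mode treated as harmonic, the step has a 10.9 kcal/mol barrier in free energy (harmonic, 1 atm) above the reactant at its lowest located minimum at ωB97M-V/def2-TZVP//B3LYP-D3(BJ)/def2-SVP in the gas phase. Going from electronic energy to free energy (harmonic, 1 atm) at B3LYP-D3(BJ)/def2-SVP in the gas phase raises the barrier, counted from the reactant at its lowest located minimum, by 2.1 kcal/mol.

How much hangs on the low modes? Treated after Grimme, they give a 9.9 kcal/mol barrier in free energy (low modes after Grimme, 1 atm) above the reactant at its lowest located minimum at ωB97M-V/def2-TZVP//B3LYP-D3(BJ)/def2-SVP in the gas phase. Going from electronic energy to free energy (low modes after Grimme, 1 atm) at B3LYP-D3(BJ)/def2-SVP in the gas phase raises the barrier, counted from the reactant at its lowest located minimum, by 1.1 kcal/mol.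

What does the standard state do? The harmonic treatment now gives a 10.9 kcal/mol barrier in free energy (harmonic, 1 M) above the reactant at its lowest located minimum at ωB97M-V/def2-TZVP//B3LYP-D3(BJ)/def2-SVP in the gas phase. The treatment after Grimme gives a 9.9 kcal/mol barrier in free energy (low modes after Grimme, 1 M) above the reactant at its lowest located minimum at ωB97M-V/def2-TZVP//B3LYP-D3(BJ)/def2-SVP in the gas phase.

Where does the step lead once the ring is closed? The step has a -44.2 kcal/mol reaction energy in electronic energy between the minima at the two ends of the path at B3LYP-D3(BJ)/def2-SVP in the gas phase. It also has a -53.4 kcal/mol reaction energy in electronic energy between the minima at the two ends of the path at ωB97M-V/def2-TZVP//B3LYP-D3(BJ)/def2-SVP in the gas phase.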